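`CC[B:2](CC)[C@@H:3]1[CH:4]=[CH:5][CH:8]=[CH:7]1`

The boron atom B2 bears two ethyl groups and stands on C3, which carries one hydrogen. The carbon ring of the molecule has five members and two double bonds. C3 is its saturated carbon, and next to it lie C4 and C7, the ends of the double bonds C4-C5 and C8-C7. The step is drawn as `CC[B:2](CC)[C@@H:3]1[CH:4]=[CH:5][CH:8]=[CH:7]1>>CC[B:2](CC)[C@H:4]1[CH:3]=[CH:7][CH:8]=[CH:5]1`. B2-C4 forms and B2-C3 breaks. In the ring, C4-C5 drops to a single bond and C8-C7 drops to a single bond. C3-C7 rises to a double bond and C5-C8 rises to a double bond. The step drawn here, read from left to right, is a [1,5]-sigmatropic shift of a boryl group around a cyclopentadiene ring. The molecules on the two sides of this step are the same, though atoms have changed places: the step is degenerate.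

The forecaster pictured B2 bridging C3 and C4 at the saddle point. The forecaster reasoned that the empty orbital on boron would support that bridge. The electron pair of the breaking bond should spread over the ring. The forecaster expected this to put the barrier below that of a hydrogen shift on the same ring. The ethyl groups should raise it a little. The forecaster reasoned that both sides were one compound and would share one energy.

Heights on this path need a convention: unless something else is named, an energy here is an electronic energy at ωB97M-V/def2-TZVP on geometries from B3LYP-D3(BJ)/def2-SVP in the gas phase, and a barrier is counted from the reactant at its lowest located minimum. The calculation finds a 3.5 kcal/mol barrier in electronic energy above the reactant at its lowest located minimum at ωB97M-V/def2-TZVP//B3LYP-D3(BJ)/def2-SVP in the gas phase. The blind forecast of 12.0 kcal/mol for the barrier in electronic energy above the reactant at its lowest located minimum at ωB97M-V/def2-TZVP//B3LYP-D3(BJ)/def2-SVP in the gas phase came out 8.5 kcal/mol too high.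

That figure is one of several for the same saddle point. Zero-point energy is the first correction, and with it the step has a 3.5 kcal/mol barrier in electronic energy with zero-point energy above the reactant at its lowest located minimum at ωB97M-V/def2-TZVP//B3LYP-D3(BJ)/def2-SVP in the gas phase. Enthalpy comes next, with a 3.1 kcal/mol barrier in enthalpy above the reactant at its lowest located minimum at ωB97M-V/def2-TZVP//B3LYP-D3(BJ)/def2-SVP in the gas phase. Free energy with every vibration treated as harmonic yields a 4.1 kcal/mol barrier in free energy (harmonic, 1 atm) above the reactant at its lowest located minimum at ωB97M-V/def2-TZVP//B3LYP-D3(BJ)/def2-SVP in the gas phase. The treatment of low modes after Grimme gives each vibration an entropy between that of a harmonic oscillator and that of a free rotor, closer to the rotor the softer the vibration, while zero-point energy and enthalpy stay harmonic. Applied to this step, it yields a 4.0 kcal/mol barrier in free energy (low modes after Grimme, 1 atm) above the reactant at its lowest located minimum at ωB97M-V/def2-TZVP//B3LYP-D3(BJ)/def2-SVP in the gas phase. The standard state is the last choice among the kinds of energy. The two treatments then give a 4.1 kcal/mol barrier in free energy (harmonic, 1 M) above the reactant at its lowest located minimum at ωB97M-V/def2-TZVP//B3LYP-D3(BJ)/def2-SVP in the gas phase and a 4.0 kcal/mol barrier in free energy (low modes after Grimme, 1 M) above the reactant at its lowest located minimum at ωB97M-V/def2-TZVP//B3LYP-D3(BJ)/def2-SVP in the gas phase.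

Other levels of theory, applied to the same structures, come next. Side by side, on the geometries optimised at B3LYP-D3(BJ)/def2-SVP, the saddle point's and those of the minima on both sides, the barrier in electronic energy above the reactant at its lowest located minimum in the gas phase comes to 4.0 kcal/mol at B3LYP-D3(BJ)/def2-SVP, 4.0 kcal/mol at B3LYP-D3(BJ)/6-31G(d), 1.9 kcal/mol at M06-2X/6-31G(d), 1.3 kcal/mol at PBE0-D3(BJ)/def2-SVP and 3.5 kcal/mol at ωB97M-V/def2-TZVP. Each can also be set against the level that supplied the geometries. For the basis set alone, going from B3LYP-D3(BJ)/def2-SVP to B3LYP-D3(BJ)/6-31G(d)//B3LYP-D3(BJ)/def2-SVP, in electronic energy in the gas phase, moves the barrier, counted from the reactant at its lowest located minimum, by 0.0 kcal/mol, which counts as about the same. Among the other functionals, going from B3LYP-D3(BJ)/def2-SVP to M06-2X/6-31G(d)//B3LYP-D3(BJ)/def2-SVP, in electronic energy in the gas phase, lowers the barrier, counted from the reactant at its lowest located minimum, by 2.1 kcal/mol. In the same comparison, going from B3LYP-D3(BJ)/def2-SVP to PBE0-D3(BJ)/def2-SVP//B3LYP-D3(BJ)/def2-SVP, in electronic energy in the gas phase, lowers the barrier, counted from the reactant at its lowest located minimum, by 2.7 kcal/mol.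

Continuum solvent models are the last variation. Going from the gas phase to a conductor-like polarizable continuum model of acetonitrile at B3LYP-D3(BJ)/def2-SVP, in electronic energy, moves the barrier, counted from the reactant at its lowest located minimum, by 0.1 kcal/mol, which counts as about the same. With the second model of the same solvent, going from the gas phase to the SMD (solvation model based on density) continuum model of acetonitrile at B3LYP-D3(BJ)/def2-SVP, in electronic energy, moves the barrier, counted from the reactant at its lowest located minimum, by 0.2 kcal/mol, which counts as about the same. The other solvent is toluene. Going from the gas phase to a conductor-like polarizable continuum model of toluene at B3LYP-D3(BJ)/def2-SVP, in electronic energy, moves the barrier, counted from the reactant at its lowest located minimum, by 0.1 kcal/mol, which counts as about the same. With its second model, going from the gas phase to the SMD (solvation model based on density) continuum model of toluene at B3LYP-D3(BJ)/def2-SVP, in electronic energy, moves the barrier, counted from the reactant at its lowest located minimum, by 0.1 kcal/mol, which counts as about the same.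

The end of the step remains. The step has a reaction energy in electronic energy between the minima at the two ends of the path at ωB97M-V/def2-TZVP//B3LYP-D3(BJ)/def2-SVP in the gas phase that comes to 0.3 kcal/mol. The path shows a reaction energy in electronic energy between the minima at the two ends of the path at B3LYP-D3(BJ)/def2-SVP in the gas phase that comes to 0.4 kcal/mol. The two sides show a reaction energy in electronic energy between the separate, relaxed molecules of the two sides at ωB97M-V/def2-TZVP//B3LYP-D3(BJ)/def2-SVP in the gas phase that comes to 0.0 kcal/mol. The blind forecast of 0.0 kcal/mol for the reaction energy in electronic energy between the separate, relaxed molecules of the two sides at ωB97M-V/def2-TZVP//B3LYP-D3(BJ)/def2-SVP in the gas phase came out exactly right, which counts as a hit.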